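`O=C1CC[N+:3](=[CH2:6])[N-:7]1.CCC(=O)/[CH:2]=[CH:1]\C`

The bonds to be made are C6-C2 and N7-C1, and the reaction that makes them is `O=C1CC[N+:3](=[CH2:6])[N-:7]1.CCC(=O)/[CH:2]=[CH:1]\C>>CCC(=O)[C@@H:2]1[CH2:6][N:3]2CCC(=O)[N:7]2[C@@H:1]1C`.

The step drawn here, read from left to right, is a 1,3-dipolar cycloaddition of an azomethine imine to an alkene.

What is the azomethine imine? It is a five-membered ring of N3, N7, a carbonyl carbon and two methylene carbons. N3 carries the positive charge and a double bond to C6, a methylene carbon outside the ring. N7 carries the negative charge and is bonded to the carbonyl carbon of the ring.

What is the alkene? It is an open-chain ketone with the double bond C2-C1. C2 bears a hydrogen and the propanoyl group, C1 a hydrogen and a methyl group, and the two groups stand cis across the double bond.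

What becomes of the double bonds? C6-N3 drops to a single bond, and C2-C1 drops to a single bond. The product has no formal charge on N3 or N7.

What does the product look like? C6, C2, C1, N7 and N3 make up a new five-membered ring, fused to the old ring through N3 and N7. C2 and C1 are stereocentres in it.

No structure was relaxed in a solvent model: each such model acts on the gas-phase geometries as they are; barriers are heights above the separated molecules; the barriers told here are electronic energies, all at B3LYP-D3(BJ)/def2-SVP.

In a conductor-like polarizable continuum model of acetonitrile this step's barrier is 4.9 kcal/mol; in the SMD (solvation model based on density) continuum model of acetonitrile it is 4.5 kcal/mol: the change of model shifts the barrier by -0.4 kcal/mol.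

With 247 steps of this class counted, the same change of model shifts the barrier by -0.7 kcal/mol in the median, and by -1.2 kcal/mol to -0.4 kcal/mol in eight of ten; this step is one of the counted; it lies at the upper edge of that span.

When a further step of the class is taken up, its barrier in the conductor-like model of acetonitrile less 0.7 kcal/mol stands for the one in the SMD model of acetonitrile; the margin on that is 0.5 kcal/mol (so far does the span reach from its median); what the margin covers is the shift's spread among the counted steps, not a model's error; the margin of this class is larger than half of its median shift (0.5 kcal/mol against 0.7 kcal/mol): in eight of ten counted steps the barrier shifts the same way, by -1.2 kcal/mol at one end and -0.4 kcal/mol at the other.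

Carried out on this step, the rule gives 4.9 kcal/mol less 0.7 kcal/mol, that is 4.2 kcal/mol, beside 4.5 kcal/mol computed in the SMD model of acetonitrile, and that leaves 0.3 kcal/mol, inside the margin; without the 0.7 kcal/mol of the rule the gap is 0.4 kcal/mol.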